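`CC(=O)O[C@:7]1(C)[CH2:1][CH:4]=[N:6]1`

What happens to this ring opening when the acetoxy group on C7 is swapped for an ethoxy group?

Start with the drawings, and keep them side by side. The acetoxy member is `CC(=O)O[C@:7]1(C)[CH2:1][CH:4]=[N:6]1>>CC(=O)O/[C:7](C)=[N:6]/[CH:4]=[CH2:1]`, and the ethoxy member is `CCO[C@@:7]1(C)[CH2:1][CH:4]=[N:6]1>>CCO/[C:7](C)=[N:6]/[CH:4]=[CH2:1]`. Each starting molecule holds a four-membered ring with one nitrogen in it. C7 carries a methyl group and the varied group, and in the ring it is bonded to C1 and N6. C1 is a methylene carbon, and C4 bears one hydrogen and is drawn double-bonded to N6.

Now read across the arrow. One bond breaks, C1-C7, and C7 is one end of it. The varied group therefore sits directly on a reacting atom. In the drawn product, C1-C4 rises to a double bond, N6-C7 rises to a double bond and C4-N6 drops to a single bond. In both members, an oxygen is what joins the group to C7. The difference lies beyond that oxygen: a carbonyl carbon in the acetoxy group, a methylene carbon in the ethoxy group.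

That leaves some open questions. What does the swap do to the barrier? How far has the breaking bond come at each transition state? Where does each step end?

Take the barrier. For all the energies here, energies are given in electronic energy at ωB97M-V/def2-TZVP//B3LYP-D3(BJ)/def2-SVP in the gas phase and a barrier is counted from the reactant at its lowest located minimum, unless something else is named. Setting the two members side by side, going from the acetoxy member to the ethoxy member lowers the barrier in electronic energy above the reactant at its lowest located minimum at ωB97M-V/def2-TZVP//B3LYP-D3(BJ)/def2-SVP in the gas phase by 7.6 kcal/mol, from 33.3 kcal/mol to 25.7 kcal/mol.

Next, look inside each transition state. The bond to ask about is C1-C7, the one attached to the carbon carrying the group. For the measure of its progress, bond orders are Wiberg bond orders in the IAO basis, at B3LYP-D3(BJ)/def2-SVP. At the saddle points, the share of its change in bond order that C1-C7 has made at the transition state of the acetoxy member, 50%, and that at the transition state of the ethoxy member, 49%, are about the same. Placed along the path, the transition state is central in both members.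

Then the end of the step. Both products are open chains, with the ring gone and a carbon-carbon double bond at the chain's end. Comparing the two, the reaction energy in electronic energy between the reactant and the product, each at its lowest located minimum at ωB97M-V/def2-TZVP//B3LYP-D3(BJ)/def2-SVP in the gas phase for the acetoxy member, -4.7 kcal/mol, is higher than that for the ethoxy member, -15.2 kcal/mol.

And how does the comparison of barriers look at the geometry's own level of theory? The barrier in electronic energy above the reactant at its lowest located minimum at B3LYP-D3(BJ)/def2-SVP in the gas phase for the acetoxy member, 28.8 kcal/mol, is higher than that for the ethoxy member, 21.7 kcal/mol.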